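What did the forecaster have? It had the structures, the bonds that change, the level, the medium and the question. It had no number from the calculation: no energy, no distance, no bond order. I start from the same place, and that place is the drawing. The step as drawn is `C[Se@:9]([CH2:8][C:1](C1CCCC1)=[CH2:4])=[O:7]>>C[Se:9][O:7][CH2:4][C:1](C1CCCC1)=[CH2:8]`.

As drawn, from left to right, this step is a [2,3]-sigmatropic rearrangement of an allylic sulfoxide or selenoxide (the Mislow-Evans type).

I read the left side. C8 is a methylene carbon bound to Se9. Se9 also carries a methyl group and O7. C8 is bound to C1, and C1 bears the cyclopentyl ring and a double bond to the terminal carbon C4. Now the right side. O7 sits on C4 and is still bound to Se9. Se9 still has its methyl group. C8 is now the terminal methylene end. So C4-O7 forms and C8-Se9 breaks. C4-C1 drops to a single bond, and C1-C8 rises to a double bond. Se9-O7 drops to a single bond. The reacting atoms are Se9, O7, C4, C1 and C8, and the ring they make at the transition state has five members.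

Now the forecaster's reasoning, as I retell it. The forecaster judged selenium to be large and polarisable. It reasoned that the carbon-selenium bond should be long and weak and should cost little to stretch. It thought that the polar selenium-oxygen bond would offer a nucleophilic oxygen primed to attack. The forecaster concluded that these features would ease the barrier. For the geometry, it expected C4-O7 to be still long at the saddle point. C8-Se9 was expected to be clearly stretched beyond its normal length. The forecaster reasoned that the two bonds should be roughly equally advanced in fractional terms. It expected a moderately exothermic step. The forecaster concluded that the transition state should therefore be central.

Now I turn to the calculation. I begin at the saddle point. The optimised structure has a single imaginary frequency of 274i cm-1. How many stages does the path have? The path has a single stage.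

I take the new bond. Its finished form has a C4-O7 distance of 1.43 Å at the product end of the path. Back at the saddle, the optimised geometry has a C4-O7 distance of 2.14 Å at the transition state. The forecast of 2.05 Å for C4-O7 is 0.09 Å shorter than the calculated value and counts as a hit.

Now the bond that breaks. Where it starts, the structure has a C8-Se9 distance of 2.04 Å at the reactant end of the path. Next stands a C8-Se9 distance of 2.52 Å at the transition state. The forecast of 2.35 Å for C8-Se9 is 0.17 Å shorter than the calculated value.

Distances are one view of the saddle. I want a second scale for the same bonds. The charges are IAO charges and the bond orders are of Wiberg's kind, in the IAO basis, at B3LYP-D3(BJ)/def2-SVP. The two bonds in question show a bond order of 0.32 for C4-O7 at the transition state and a bond order of 0.41 for C8-Se9. The other ring bonds show a bond order of 1.39 for C1-C8, a bond order of 1.49 for C4-C1 and a bond order of 1.17 for Se9-O7.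

What does the motion across the saddle look like? Of the stretching of the two forming and breaking bonds in the imaginary mode, C4-O7 makes up 75%.

I line up the charges on the ring atoms. For selenium and oxygen, I read Se9 with a charge of 1.08 e at the reactant end of the path and O7 with a charge of -0.87 e. Beside them stand Se9 with a charge of 0.75 e at the transition state and O7 with a charge of -0.72 e. The two carbon ends give C4 with a charge of -0.31 e at the reactant end of the path and C8 with a charge of -0.40 e. Their partners are C4 with a charge of -0.17 e at the transition state and C8 with a charge of -0.30 e.

How far has each bond come? C4-O7 has covered 33% of the way to its product bond order. C8-Se9 has covered 49% of the way to its product bond order. On average the two forming and breaking bonds stand at 41% of their change in bond order. The blind forecast that the transition state would be central holds: the saddle point is central.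

The energies remain. Unless the sentence names something else, read every energy as electronic energy at ωB97M-V/def2-TZVP on geometries from B3LYP-D3(BJ)/def2-SVP in the gas phase and every barrier as measured from the minimum at the reactant end of the path. The calculation gives a -14.9 kcal/mol reaction energy at ωB97M-V/def2-TZVP//B3LYP-D3(BJ)/def2-SVP in the gas phase, in electronic energy, between the minima at the two ends of the path for the whole step. The climb comes out as a 17.6 kcal/mol barrier at ωB97M-V/def2-TZVP//B3LYP-D3(BJ)/def2-SVP in the gas phase, in electronic energy, above the minimum at the reactant end of the path. The blind forecast of 14.0 kcal/mol for the barrier in electronic energy above the minimum at the reactant end of the path at ωB97M-V/def2-TZVP//B3LYP-D3(BJ)/def2-SVP in the gas phase lies 3.6 kcal/mol under the calculated value.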